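`O=[N+]([O-])/[CH:1]=[CH:8]/[CH:3]=[CH2:6].C1CC1[CH:4]=[O:2]>>O=[N+]([O-])[C@@H:1]1[CH:8]=[CH:3][CH2:6][C@@H:4](C2CC2)[O:2]1`

`[CH2:6]=[CH:3][CH:8]=[CH2:1].C1CC1[CH:4]=[O:2]>>C1CC1[C@H:4]1[CH2:6][CH:3]=[CH:8][CH2:1][O:2]1`

The two reactions shown share their class: either one, taken from left to right as drawn, is a hetero-Diels-Alder reaction of a diene with a heterodienophile.

One group separates the two structures: the nitro member has a nitro group on C1 of the diene, and the hydrogen member has a hydrogen atom in that place. On the left-hand side of each reaction stand two separate molecules. One is the open-chain diene, with its four carbons in the sequence C1, C8, C3, C6 and double bonds at C8-C1 and C6-C3. The other is the aldehyde, whose carbonyl C4-O2 carries a cyclopropyl ring on C4. On the right-hand side of each reaction stands one molecule, built on a six-membered ring of C1, C8, C3, C6, C4 and O2. Two bonds form: C6-C4 and C1-O2. C8-C1, C6-C3 and C4-O2 each drops to a single bond, and C3-C8 rises to a double bond, the one double bond in the new ring. The changed group sits directly on C1, an atom whose bonds change, on both sides: on the left at the end of the diene, on the right on the ring carbon bonded to O2 and C8.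

The level B3LYP-D3(BJ)/def2-SVP and the gas phase are common to the four reaction energies; the structures of reactants and products were optimised once, at B3LYP-D3(BJ)/def2-SVP, and their harmonic frequencies come from that level too; both reaction energies are defined alike: the difference between the separate, relaxed molecules of the two sides, with the left-hand side subtracted; lower means further towards the negative; at 1.0 kcal/mol or less apart, two reaction energies are too close to call; the conditions behind a free energy are an ideal gas at 1 atm for each molecule, and 298.15 K; both reactions join two molecules into one; the entropy lost with the free motion of two molecules enters only the free energy, with a plus sign.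

In electronic energy, -27.4 kcal/mol is computed as the reaction energy of the nitro member, -22.6 kcal/mol as that of the hydrogen member: a difference of 4.8 kcal/mol, and the nitro member lies lower.

The nitro member's reaction energy in free energy amounts to -8.5 kcal/mol, the hydrogen member's to -4.5 kcal/mol, so that the nitro member lies 4.0 kcal/mol lower.

Run the hydrogen member's reaction forwards and the nitro member's backwards, on paper: the energy of that exchange is the hydrogen member's reaction energy less the nitro member's.

The nitro member's reaction energy shifts by +18.9 kcal/mol between electronic energy and free energy; the hydrogen member's shifts by +18.1 kcal/mol; the difference reads +4.8 kcal/mol in electronic energy and +4.0 kcal/mol in free energy and so changes by 0.8 kcal/mol.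

For this class the count runs over 479 pairs, which draw on 470 reactions: a reaction energy shifts by 18.9 kcal/mol in the median, a difference by 0.3 kcal/mol (sizes only); eight in ten differences change by 0.7 kcal/mol at most; 337 pairs can be ranked in electronic energy, and in free energy the ranking is unchanged in 317, reversed in none and lost, as too close, in 20; this pair was itself counted.

On a further pair from this class, take the difference as it stands in electronic energy and use that value in free energy: eight pairs out of ten stay within 0.7 kcal/mol; the ranking is kept in 317 of 337 ranked pairs; the 0.3 kcal/mol of a difference compares with 18.9 kcal/mol for a reaction energy on its own: at least double; the accuracy of the harmonic treatment is not what these counts test.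

For this pair the rule is off by 0.8 kcal/mol, a miss outside the 0.7 kcal/mol that covers eight pairs in ten; and the nitro member keeps the lower reaction energy from electronic energy to free energy.

How often such an estimate holds was counted on some computed cases of the class; for further cases it may hold less often.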